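`CO[C:8]1=[C:1](C)[C:9](=[O:4])[C:5](=[O:7])[N:2]1C`

What happens to the loss of carbon monoxide from this ring when the methoxy group on C8 is replaced by fluorine?

That is a good question, and the drawings already take us some way. The methoxy member is `CO[C:8]1=[C:1](C)[C:9](=[O:4])[C:5](=[O:7])[N:2]1C` and the fluoro member is `C[C:1]1=[C:8](F)[N:2](C)[C:5](=[O:7])[C:9]1=O`. Both molecules are drawn with a five-membered ring. C5 and C9 each carry a carbonyl oxygen, and methyl groups sit on N2 and C1. C8 stands between N2 and C1, joined to C1 by the ring double bond, and it bears the group that varies.

Now look at what must happen. Two bonds break, N2-C5 and C5-C9, and C5 leaves with O7 as carbon monoxide. N2-C8 rises to a double bond, C1-C8 drops to a single bond, C9-C1 rises to a double bond, and C5-O7 rises to a triple bond. The varied group therefore sits on an atom that keeps both its neighbours, right next to N2, which loses C5.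

Before any number, here is what a forecaster working from the structures alone would say. The forecaster reasoned that a methoxy group on C8 would donate strongly into the ring and stabilise the closed reactant. It reasoned that the nitrogen lone pair would then bind C5 more tightly and strengthen N2-C5. It thought that fluorine would donate weakly and withdraw electrons from C8. It argued that N2-C5 would be readier to break with fluorine there. The forecaster expected the fluoro member to have the lower barrier. It guessed a size for the gap as well.

Unless something else is named, an energy here is an electronic energy at ωB97M-V/def2-TZVP on geometries from B3LYP-D3(BJ)/def2-SVP in the gas phase, and a barrier is counted from the reactant at its lowest located minimum. As to the ordering of the two barriers, the blind forecast that the fluoro member would have the lower barrier holds: the barrier in electronic energy above the reactant at its lowest located minimum at ωB97M-V/def2-TZVP//B3LYP-D3(BJ)/def2-SVP in the gas phase for the fluoro member, 38.7 kcal/mol, is lower than that for the methoxy member, 46.5 kcal/mol. The blind forecast of 2.0 kcal/mol for the gap by which the fluoro member would lie below the other, both barriers taken in electronic energy above the reactant at its lowest located minimum at ωB97M-V/def2-TZVP//B3LYP-D3(BJ)/def2-SVP in the gas phase, came out 5.8 kcal/mol too small. Read from the methoxy member to the fluoro member, the calculation says that the barrier in electronic energy above the reactant at its lowest located minimum at ωB97M-V/def2-TZVP//B3LYP-D3(BJ)/def2-SVP in the gas phase of the fluoro member lies 7.8 kcal/mol below that of the methoxy member.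

Now look at each transition state. By bond order is meant the Wiberg bond order in the IAO basis, at B3LYP-D3(BJ)/def2-SVP. Start with the bond at N2, the neighbour of C8. The two members are about the same in the N2-C5 distance and the mean share of their change in bond order that the two breaking bonds have made, all at the transition state. The next bond to ask about is C5-C9, the one between the two carbonyl carbons. Here C5-C9 at the transition state of the methoxy member, 2.31 Å, is longer than that bond at the transition state of the fluoro member, 2.17 Å.

How evenly do the two breaking bonds change? The synchronicity at the transition state of the methoxy member, 0.99, is larger than that at the transition state of the fluoro member, 0.92. And where on the path do the two saddle points stand? The transition state is late in both members.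

Where does the step end? It ends in separate molecules, `C/N=C(\OC)C(C)=C=O` or `C/N=C(\F)C(C)=C=O`, each beside carbon monoxide. The reaction energy in electronic energy between the separate, relaxed molecules of the two sides at ωB97M-V/def2-TZVP//B3LYP-D3(BJ)/def2-SVP in the gas phase for the methoxy member, 32.0 kcal/mol, is higher than that for the fluoro member, 22.8 kcal/mol.

And the C5-C9 distance at the transition state, does it go along with the barrier in this pair?

In this pair the lower barrier in electronic energy above the reactant at its lowest located minimum at ωB97M-V/def2-TZVP//B3LYP-D3(BJ)/def2-SVP in the gas phase goes with the shorter C5-C9 distance at the transition state.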